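The starting ether is `C=CO[C@H](C=C)O[Si](C)(C)C`, with labels `C[Si](C)(C)O[C@H:1]([O:2][CH:5]=[CH2:7])[CH:8]=[CH2:9]`. C1 is a carbon that bears four different things: a hydrogen, the trimethylsiloxy group, the ether oxygen O2, and the vinyl group that begins at C8 and ends at C9. On its other side O2 carries a second vinyl group, C5 and its terminal methylene C7. The chain from C7 through C5, O2, C1 and C8 to C9 counts six atoms.

Which bonds must change to reach `C[Si](C)(C)O/[CH:1]=[CH:8]/[CH2:9][CH2:7][CH:5]=[O:2]`? C7-C9 forms and O2-C1 breaks. C5-O2 rises to a double bond, which makes the aldehyde, and C1-C8 rises to a double bond next to the siloxy oxygen. C7-C5 drops to a single bond, and C8-C9 drops to a single bond. In the transition state the reacting atoms form a ring of six atoms in a chair shape.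

What would one expect from the structures alone? The forecaster reasoned that the siloxy oxygen on C1 could support positive character growing at that carbon as its bond to O2 stretches. It reasoned that this should ease the breaking, so that O2-C1 would change before C7-C9. The forecaster thought that with the breaking made cheaper the transition state should lie early, and that the barrier should be reduced against that of an ether without such a group. The forecaster pictured a single transition state with no intermediate, so the path was expected to run in one stage.

Two conventions are needed for the walk along the path. On the energies, what follows is electronic energy at B3LYP-D3(BJ)/def2-SVP in the gas phase wherever nothing else is named, with each barrier counted from the minimum at the reactant end of the path. On the bonds, by bond order is meant the Wiberg bond order in the IAO basis, by charge the IAO charge.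

How high is the climb? The chair saddle point stands for a barrier of 20.4 kcal/mol in electronic energy above the minimum at the reactant end of the path at B3LYP-D3(BJ)/def2-SVP in the gas phase. A single-point energy on the same geometry yields a barrier of 27.9 kcal/mol in electronic energy above the minimum at the reactant end of the path at ωB97M-V/def2-TZVP//B3LYP-D3(BJ)/def2-SVP in the gas phase. Regarding the height, the blind forecast of 24.0 kcal/mol for the barrier in electronic energy above the minimum at the reactant end of the path at B3LYP-D3(BJ)/def2-SVP in the gas phase was 3.6 kcal/mol too high.

Where on the path does the top lie? In the calculation the transition state comes at 42% of the stretch of the path in which the bonds change. The blind forecast that the transition state would be early does not hold: judged by how far the bond changes have come, the transition state is central.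

What do the two sigma bonds look like just past the top? The thing to look at is the pair of distances across the ring, one at the oxygen end and one at the methylene ends: at 51% of the stretch of the path in which the bonds change the electronic energy at B3LYP-D3(BJ)/def2-SVP in the gas phase is 19.8 kcal/mol above the minimum at the reactant end of the path, with C7-C9 at 2.40 Å (bond order 0.33), O2-C1 at 2.11 Å (0.25).

Do the two bonds change as a pair or in sequence? As to the sequence, the blind forecast that O2-C1 would change before C7-C9 along the path holds: along the path C7-C9 lags behind O2-C1.

Is there any resting place on the way down? On the number of stages, the forecast that the path would run in one stage holds: the path runs in one stage.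

What remains is the product end, where the new carbon-carbon link and the gap between the aldehyde oxygen and C1 are the distances to inspect: at 97% of the stretch of the path in which the bonds change the electronic energy at B3LYP-D3(BJ)/def2-SVP in the gas phase is 4.0 kcal/mol below the minimum at the reactant end of the path, with C7-C9 at 1.69 Å (bond order 0.89), O2-C1 at 2.42 Å (0.04).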